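`Fc1ccc([C:3]#[N+:6][N-:4][C:8](C2CC2)=[O:5])cc1`

Start with what hangs on the reacting atoms. C3 carries a fluorophenyl ring. C8 carries a cyclopropyl ring and is the carbonyl carbon, with O5 as its oxygen. Between these two carbons runs a pair of nitrogens: C3 is triply bonded to N6, which has the formal plus charge, and N6 is joined to N4, which has the formal minus charge and is bonded to C8. Drawn out, the step is `Fc1ccc([C:3]#[N+:6][N-:4][C:8](C2CC2)=[O:5])cc1>>Fc1ccc(-[c:3]2[o:5][c:8](C3CC3)[n:4][n:6]2)cc1`.

As drawn, from left to right, this step is a ring closure of an N-acyl nitrile imine to a 1,3,4-oxadiazole.

One new bond is drawn: C3-O5 forms, and it closes a five-membered ring of C3, O5, C8, N4 and N6. In the drawing, C3-N6 drops from a triple to a double bond, C8-O5 drops to a single bond and N4-C8 rises to a double bond. The fluorophenyl and cyclopropyl rings stay on their carbons.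

When I read a barrier, I want to know which level it came from. The saddle point and the minima on both sides were optimised at B3LYP-D3(BJ)/def2-SVP, and each other level here is a single point on those structures. How high is the barrier for this step? And how far apart do the numbers lie from one level to the next?

Unless something else is named, barriers are counted from the reactant at its lowest located minimum and given in electronic energy, in the gas phase, at B3LYP-D3(BJ)/def2-SVP. The calculation puts this step at a barrier that comes to 7.2 kcal/mol above the reactant at its lowest located minimum, in electronic energy at B3LYP-D3(BJ)/def2-SVP in the gas phase. Keeping the functional and changing the basis set, we get a barrier that comes to 5.5 kcal/mol above the reactant at its lowest located minimum, in electronic energy at B3LYP-D3(BJ)/6-31G(d)//B3LYP-D3(BJ)/def2-SVP in the gas phase. With a different functional and a different basis set, the structures give a barrier that comes to 9.1 kcal/mol above the reactant at its lowest located minimum, in electronic energy at M06-2X/def2-TZVP//B3LYP-D3(BJ)/def2-SVP in the gas phase. A third functional on that basis set brings a barrier that comes to 7.6 kcal/mol above the reactant at its lowest located minimum, in electronic energy at ωB97X-D/def2-TZVP//B3LYP-D3(BJ)/def2-SVP in the gas phase.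

What about the far end of the path, the product `Fc1ccc(-c2nnc(C3CC3)o2)cc1` against the starting material? The calculation arrives at a reaction energy that comes to -30.8 kcal/mol between the reactant and the product, each at its lowest located minimum, in electronic energy at B3LYP-D3(BJ)/def2-SVP in the gas phase. The change of basis set gives a reaction energy that comes to -34.1 kcal/mol between the reactant and the product, each at its lowest located minimum, in electronic energy at B3LYP-D3(BJ)/6-31G(d)//B3LYP-D3(BJ)/def2-SVP in the gas phase. The next level brings a reaction energy that comes to -36.2 kcal/mol between the reactant and the product, each at its lowest located minimum, in electronic energy at M06-2X/def2-TZVP//B3LYP-D3(BJ)/def2-SVP in the gas phase. The last one gives a reaction energy that comes to -36.4 kcal/mol between the reactant and the product, each at its lowest located minimum, in electronic energy at ωB97X-D/def2-TZVP//B3LYP-D3(BJ)/def2-SVP in the gas phase.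

Now back to the barrier, with each level set against the level of the geometry. For the change of basis set, from B3LYP-D3(BJ)/def2-SVP to B3LYP-D3(BJ)/6-31G(d)//B3LYP-D3(BJ)/def2-SVP the barrier, counted from the reactant at its lowest located minimum, falls by 1.7 kcal/mol; both barriers are in electronic energy in the gas phase. Turning to the next level, from B3LYP-D3(BJ)/def2-SVP to M06-2X/def2-TZVP//B3LYP-D3(BJ)/def2-SVP the barrier, counted from the reactant at its lowest located minimum, rises by 1.9 kcal/mol; both barriers are in electronic energy in the gas phase. And for the last level, from B3LYP-D3(BJ)/def2-SVP to ωB97X-D/def2-TZVP//B3LYP-D3(BJ)/def2-SVP the barrier, counted from the reactant at its lowest located minimum, moves by 0.4 kcal/mol: the two values count as about the same; both barriers are in electronic energy in the gas phase.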